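Read from the drawing, the reacting atoms carry a methyl ester group, a methyl group and an oxazole ring: `COC(=O)[C:4]#[N+:8][N-:5]C.c1coc([CH:2]=[O:3])n1>>COC(=O)[C:4]1=[N:8][N:5](C)[C@H:2](c2ncco2)[O:3]1`. As drawn, from left to right, this step is a 1,3-dipolar cycloaddition of a nitrile imine to a carbonyl group.

The nitrile imine, `COC(=O)[C:4]#[N+:8][N-:5]C`, is an open chain with C4, N8 and N5 as its reacting atoms. C4 carries the methyl ester group and is triple-bonded to N8, which bears a formal positive charge. N5 carries a methyl group and a formal negative charge. The aldehyde, `c1coc([CH:2]=[O:3])n1`, has C2 double-bonded to O3, and the oxazole ring is attached to C2 through the ring carbon between the ring oxygen and the ring nitrogen.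

The product side holds one molecule, `COC(=O)[C:4]1=[N:8][N:5](C)[C@H:2](c2ncco2)[O:3]1`. Two bonds are new in it. C4-O3 forms, joining the aldehyde oxygen to the carbon that carries the ester group. N5-C2 forms, joining the aldehyde carbon to the nitrogen that carries the methyl group. These two new bonds close a five-membered ring of C4, N8, N5, C2 and O3. C4-N8 drops to a double bond, and O3-C2 drops to a single bond. No pair of atoms bonded on the reactant side stands apart on the product side. The drawing of the product has no formal charges. C2 is a stereocentre in the product, and the drawing gives one configuration there.

Energies, geometries and harmonic frequencies alike come from B3LYP-D3(BJ)/def2-SVP, gas phase; both reaction energies are taken between the separate, relaxed molecules of the two sides, the reactant side's energy being taken off the product side's; in this class two molecules become one. A correction of +4.2 kcal/mol leads from this step's reaction energy of -48.8 kcal/mol in electronic energy to -44.6 kcal/mol with zero-point energy. The correction is a change in zero-point energy, the energy that every vibration keeps even at absolute zero: where two molecules join, part of their translation and rotation turns into new vibrations, which add to the product side's zero-point energy. Class aside, over 22,029 computed steps in which two molecules become one, none larger than 28 non-hydrogen atoms, the correction has a median of +4.5 kcal/mol, and four in five lie between +3.4 kcal/mol and +5.6 kcal/mol; for a step whose class is not counted, that gives: electronic reaction energy plus 4.5 kcal/mol, margin 1.1 kcal/mol. That count is mostly of cycloadditions, though, and a whole class of any kind can lie outside its margin. In this class by itself 67 steps are counted: a median correction of +5.2 kcal/mol, with four in five from +4.2 kcal/mol to +6.3 kcal/mol; this step's own correction lies at the lower end of that range. For a further step of the class: add 5.2 kcal/mol to its electronic reaction energy to obtain the one with zero-point energy; margin 1.1 kcal/mol (how far that range reaches from its median); such a margin covers the correction alone and says nothing of how accurate either reaction energy is. For this step the count of molecules alone leads to -44.3 kcal/mol, the calculation to -44.6 kcal/mol: a gap of 0.3 kcal/mol, inside the count's margin of 1.1 kcal/mol. The class's rule, worked likewise: -48.8 kcal/mol plus 5.2 kcal/mol gives -43.6 kcal/mol, 1.0 kcal/mol from the computed -44.6 kcal/mol, inside the class's margin of 1.1 kcal/mol; of the two the rule by the count of molecules lands nearer.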